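`Fc1cc(F)cc([C:1]2=[C:4](Cl)[CH2:7][C:8](=[O:3])[CH2:9]2)c1`

What the drawing gives: a five-membered cyclic ketone with a chlorine and a difluorophenyl group on its ring double bond. The ketone carbon C8 carries O3 and stands between the methylene carbons C7 and C9. C7 is bonded to C4, which bears the chlorine. C9 is bonded to C1, which bears the difluorophenyl group. C1 and C4 share the ring double bond. The step as drawn: `Fc1cc(F)cc([C:1]2=[C:4](Cl)[CH2:7][C:8](=[O:3])[CH2:9]2)c1>>[O+:3]#[C-:8].Fc1cc(F)cc([C:1]([C:4](Cl)=[CH2:7])=[CH2:9])c1`. The step drawn here, read from left to right, is a cheletropic loss of carbon monoxide from a cyclic ketone to a diene.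

Bond by bond: C7-C8 breaks and C9-C8 breaks. C7-C4 rises to a double bond, C1-C9 rises to a double bond, and C4-C1 drops to a single bond. C8 leaves with O3.

The forecaster judged the two breaking bonds to be ordinary carbon-carbon single bonds. The aryl group and the chlorine were expected to do little to them. The forecaster reasoned that stretching two such bonds at once in a small ring would be intrinsically costly. The forecaster also reasoned that losing two single bonds against one new pi bond and a triple bond to oxygen would leave the products above the reactant. Conjugation from the aryl group and the chlorine should moderate that a little.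

For these notes, energies are given in electronic energy at ωB97M-V/def2-TZVP//B3LYP-D3(BJ)/def2-SVP in the gas phase, unless something else is named, and a barrier is counted from the minimum at the reactant end of the path. The calculation arrives at a barrier in electronic energy above the minimum at the reactant end of the path at ωB97M-V/def2-TZVP//B3LYP-D3(BJ)/def2-SVP in the gas phase that comes to 57.0 kcal/mol. On the height of the climb, the blind forecast of 48.0 kcal/mol for the barrier in electronic energy above the minimum at the reactant end of the path at ωB97M-V/def2-TZVP//B3LYP-D3(BJ)/def2-SVP in the gas phase lies 9.0 kcal/mol under the calculated value.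

Now the kinds of energy, one at a time. Zero-point energy comes in with a barrier in electronic energy with zero-point energy above the minimum at the reactant end of the path at ωB97M-V/def2-TZVP//B3LYP-D3(BJ)/def2-SVP in the gas phase that comes to 54.3 kcal/mol. Enthalpy brings a barrier in enthalpy above the minimum at the reactant end of the path at ωB97M-V/def2-TZVP//B3LYP-D3(BJ)/def2-SVP in the gas phase that comes to 54.6 kcal/mol. Free energy comes out as a barrier in free energy (harmonic, 1 atm) above the minimum at the reactant end of the path at ωB97M-V/def2-TZVP//B3LYP-D3(BJ)/def2-SVP in the gas phase that comes to 54.1 kcal/mol. Treating the low modes separately gives a barrier in free energy (low modes after Grimme, 1 atm) above the minimum at the reactant end of the path at ωB97M-V/def2-TZVP//B3LYP-D3(BJ)/def2-SVP in the gas phase that comes to 54.2 kcal/mol.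

A standard state is the reference concentration, or pressure, at which every species is taken to stand when its free energy is quoted. The molar state brings a barrier in free energy (harmonic, 1 M) above the minimum at the reactant end of the path at ωB97M-V/def2-TZVP//B3LYP-D3(BJ)/def2-SVP in the gas phase that comes to 54.1 kcal/mol. With the low modes after Grimme, that state has a barrier in free energy (low modes after Grimme, 1 M) above the minimum at the reactant end of the path at ωB97M-V/def2-TZVP//B3LYP-D3(BJ)/def2-SVP in the gas phase that comes to 54.2 kcal/mol.

Next the level of theory, on unchanged geometries: the barrier in electronic energy above the minimum at the reactant end of the path in the gas phase, always with the saddle point and the minima on both sides as optimised at B3LYP-D3(BJ)/def2-SVP, comes to 56.5 kcal/mol at B3LYP-D3(BJ)/def2-SVP, 55.8 kcal/mol at B3LYP/6-31G(d), 63.7 kcal/mol at PBE0-D3(BJ)/def2-SVP, 64.2 kcal/mol at ωB97X-D/def2-SVP and 57.0 kcal/mol at ωB97M-V/def2-TZVP. Measured against the level of the geometries, the shifts go one by one. Going from B3LYP-D3(BJ)/def2-SVP to B3LYP/6-31G(d)//B3LYP-D3(BJ)/def2-SVP, in electronic energy in the gas phase, moves the barrier, counted from the minimum at the reactant end of the path, by 0.7 kcal/mol, which counts as about the same. Going from B3LYP-D3(BJ)/def2-SVP to PBE0-D3(BJ)/def2-SVP//B3LYP-D3(BJ)/def2-SVP, in electronic energy in the gas phase, raises the barrier, counted from the minimum at the reactant end of the path, by 7.2 kcal/mol. Going from B3LYP-D3(BJ)/def2-SVP to ωB97X-D/def2-SVP//B3LYP-D3(BJ)/def2-SVP, in electronic energy in the gas phase, raises the barrier, counted from the minimum at the reactant end of the path, by 7.7 kcal/mol.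

Where does the step lead? The path ends with a 24.3 kcal/mol reaction energy in electronic energy between the minima at the two ends of the path at ωB97M-V/def2-TZVP//B3LYP-D3(BJ)/def2-SVP in the gas phase. The geometry level has a 29.8 kcal/mol reaction energy in electronic energy between the minima at the two ends of the path at B3LYP-D3(BJ)/def2-SVP in the gas phase. The blind forecast of 20.0 kcal/mol for the reaction energy in electronic energy between the minima at the two ends of the path at ωB97M-V/def2-TZVP//B3LYP-D3(BJ)/def2-SVP in the gas phase lies 4.3 kcal/mol under the calculated value.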